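A: The two reactions differ in one group, the one bonded to the sulfur of the thiolate: a methyl group in the methanethiolate, `C[S-]`, and a phenyl ring in the thiophenolate, `c1(ccccc1)[S-]`. Each step is an attack of an anion on an aromatic carbon that bears a halogen.

B: And the other partner?

A: The substrate is the same in both, `N1(c2nc3c[c:1](cc(CC)c3o2)[Cl:3])CCN(C)CC1`: a six-membered carbon ring fused to a five-membered ring with one oxygen and one nitrogen. An ethyl group stands on the six-membered carbon ring. The five-membered ring carries a second six-membered ring with two nitrogens, bonded through one of them.

B: Draw the two reactions with their labels.

A: The methanethiolate member is `c12nc(oc1c(CC)c[c:1]([Cl:3])c2)N1CCN(C)CC1.C[S-:8]>>C(C)c1c2c(c[c:1]([S:8]C)c1)nc(o2)N1CCN(CC1)C.[Cl-:3]`, and the thiophenolate member is `C1N(C)CCN(C1)c1nc2c(c(c[c:1](c2)[Cl:3])CC)o1.c1ccccc1[S-:8]>>[c:1]1([S:8]c2ccccc2)cc2c(oc(n2)N2CCN(CC2)C)c(CC)c1.[Cl-:3]`. In each, C1-S8 forms and C1-Cl3 breaks. The changed group is bonded to S8, one of the reacting atoms.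

B: Then what is open? How high is the barrier for each partner? At each transition state, how long is the forming bond, and how long is the breaking one? Which energies are we using?

A: For the energies, counting starts at the complex of both partners, with gas-phase electronic energy. Both geometries and energies were produced by a neural network potential, OrbMol v2. Computed for these two partners, going from the methanethiolate member to the thiophenolate member raises the barrier by 7.2 kcal/mol, from 23.6 kcal/mol to 30.8 kcal/mol. A single arrangement and conformer of the partners was followed, and a lower one may exist.

B: The changed group is bonded to S8. How long is C1-S8 at the two transition states?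

A: In the calculation, C1-S8 at the transition state of the methanethiolate member, 2.28 Å, is longer than that bond at the transition state of the thiophenolate member, 2.10 Å.

B: And the bond that breaks, C1-Cl3, at the same two saddle points?

A: There, C1-Cl3 at the transition state of the thiophenolate member, 1.96 Å, is longer than that bond at the transition state of the methanethiolate member, 1.84 Å.

B: Both members give chloride and a product with S8 bonded to C1. What is the energy of the whole step for each?

A: For the whole step, the reaction energy from start to end of the path, with the products still together as one complex for the thiophenolate member, -17.3 kcal/mol, is higher than that for the methanethiolate member, -34.8 kcal/mol. The potential approximates ωB97M-V/def2-TZVPD. A correction fitted to DFT on steps of this kind lowered the energy of the saddle point by three tenths of a kcal/mol.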